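What could the forecaster see, and what could it not? It had the drawn structures, the bonds that change and the question asked, and it had no number of the calculation at all. Let us put on the board what it had: `COc1ccc(-c2ccc(=O)[c:5]([cH:7]c2)[O-:2])c(OC)c1OC.[CH2:8](C=C)[Br:9]>>[c:5]1(c(ccc(c[cH:7]1)-c1c(c(OC)c(OC)cc1)OC)=O)[O:2][CH2:8]C=C.[Br-:9]`.

What happens here is a displacement of halide from an alkyl halide by an aryloxide.

Reading the drawing, we see that the substrate carries its negative charge on O2, which is bonded to C5 of the ring. The allyl bromide carries Br9 on its methylene carbon C8. O2-C8 forms, C8-Br9 breaks, and bromide leaves as an anion.

The forecaster reasoned that this oxygen anion was a weak nucleophile. It thought the charge was shared between the two oxygens and across the ring. It expected attack at C8 to cost the anion much of that sharing. The forecaster argued that the vinyl group next to C8 would help and that bromide would be a good leaving group. It reasoned that ion-dipole attraction would bind the two partners before reaction, and it concluded that this binding would add to the barrier. The forecaster judged that bromide and this anion had comparable stability. It inferred that the step would be only gently downhill. It pictured a fairly central transition state. It expected the bond to bromide and the forming carbon-oxygen bond both to be clearly stretched there. The forecaster concluded with one figure for the barrier and one length for each of these two bonds.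

Now we turn to the calculation. Both energies and geometries come from a neural network potential named OrbMol v2. The zero is the two partners' complex, in gas-phase free energy (298 K and 1 atm, low modes treated after Grimme), where nothing else is named.

For this step the calculation returns a 19.1 kcal/mol barrier. The blind forecast of 16.0 kcal/mol for the barrier lies 3.1 kcal/mol under the calculated value. A single initial conformer underlies the barrier.

Next come the bonds at the reacting carbon. Charges and Wiberg bond orders are from GFN2-xTB. The saddle point carries O2-C8 with a bond order of 0.36 in the transition structure and C8-Br9 with a bond order of 0.38. Around C5 the same picture has C5-O2 with a bond order of 1.42 and C7-C5 with a bond order of 1.31. On the charges, the substrate has given up charge at the saddle point, and the allyl bromide has taken up charge at the transition state.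

Now the lengths, beginning with the bond to the leaving bromide. Here we write down a C8-Br9 distance of 1.99 Å at the path's start and a C8-Br9 distance of 2.60 Å at the transition state. The forecast of 2.40 Å for C8-Br9 is 0.20 Å shorter than the calculated value.

On the oxygen side the board gets an O2-C8 distance of 1.44 Å at the end of the path and an O2-C8 distance of 1.95 Å at the saddle. The guess of 2.02 Å for O2-C8 is 0.07 Å longer than the calculated value. The potential mimics ωB97M-V/def2-TZVPD.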